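Which bonds change, and how does the energy run along the path, when the diazo compound `C=[N+]=[N-]` meets the imine `C/C=N/c1ccc([N+](=O)[O-])cc1`?

The step as drawn is `[CH2:5]=[N+:6]=[N-:2].C/[CH:8]=[N:3]/c1ccc([N+](=O)[O-])cc1>>C[C@H:8]1[CH2:5][N:6]=[N:2][N:3]1c1ccc([N+](=O)[O-])cc1`. In the diazo compound, C5 is a methylene end with two hydrogens and is double-bonded to N6. N6 carries the positive formal charge and is double-bonded in turn to the terminal atom N2, which carries the negative one. In the imine, C8 bears a methyl group and one hydrogen and is double-bonded to N3. N3 bears an aryl ring with a nitro group in the para position. The step drawn here, read from left to right, is a 1,3-dipolar cycloaddition of a diazo compound to an imine.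

Reading the two sides of the drawing against each other, two bonds form. C5-C8 forms between the methylene end and the carbon that bears the methyl group, and N2-N3 forms between the terminal nitrogen and the nitrogen that bears the aryl ring. C5-N6 drops to a single bond, and C8-N3 drops to a single bond. The drawn product holds a five-membered ring. Going round it one meets C8, C5, N6, N2 and N3, with the double bond drawn between N6 and N2, while the methyl group stays on C8 and the aryl ring stays on N3.

What remains open can only be settled by following the path. Bond orders are Wiberg bond orders in the IAO basis and charges are IAO charges. Barriers are counted from the complex of the two partners; unless something else is named they are given in electronic energy, in the gas phase, at B3LYP-D3(BJ)/def2-SVP.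

Start with the pairs C5, C8 and N2, N3, the atoms that end up bonded. 26% into the stretch of the path in which the bonds change, the electronic energy at B3LYP-D3(BJ)/def2-SVP in the gas phase stands at 16.7 kcal/mol above the complex of the two partners; C5-C8 is 2.15 Å long (bond order 0.33), N2-N3 is 2.46 Å long (0.14).

Where does the transition state lie? The transition state comes at 33% of the stretch of the path in which the bonds change. The saddle point carries a barrier of 17.9 kcal/mol in electronic energy above the complex of the two partners at B3LYP-D3(BJ)/def2-SVP in the gas phase, right beside a barrier of 20.5 kcal/mol in electronic energy above the complex of the two partners at ωB97M-V/def2-TZVP//B3LYP-D3(BJ)/def2-SVP in the gas phase.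

How far have the two forming bonds come there? The two forming bonds have made 34% of their change in bond order at the transition state, on average: by that measure (under 40% early, over 60% late) it is early; where it lies on the way, in per cent of the stretch, is another measure.

Which of C5-C8 and N2-N3 has come further at that saddle point? C5-C8 is further along than N2-N3 at the transition state.

Do the two bonds change together or one after the other? Along the path C5-C8 changes before N2-N3. C5-C8 reaches half of its change at 34% of the stretch of the path in which the bonds change, and N2-N3 reaches half of its change at 64% of that stretch. Along the path the bonds change in one stage.

Now look at N2 and N3 again, the pair that closes the ring. 74% into the stretch of the path in which the bonds change, the electronic energy at B3LYP-D3(BJ)/def2-SVP in the gas phase stands at 0.8 kcal/mol below the complex of the two partners; C5-C8 is 1.56 Å long (bond order 0.95), N2-N3 is 1.83 Å long (0.68).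

At 74% of that stretch the path is not yet at its end: the energy there lies 21.0 kcal/mol above the minimum at the product end of the path. The step shows a -21.8 kcal/mol reaction energy in electronic energy between the minima at the two ends of the path at B3LYP-D3(BJ)/def2-SVP in the gas phase.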